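We begin with what the forecaster could see: two structures, the bonds that change, the level and the medium, and nothing at all of the calculation. On the board we write the step as `FC(F)[CH2:9][OH:7].COC(=O)OC[CH:4]=[O:6]>>FC(F)[CH:9]=[O:7].COC(=O)OC[CH2:4][OH:6]`.

The step drawn here, read from left to right, is an uncatalysed transfer of two hydrogens from an alcohol to a carbonyl group.

Partner A is `[OH:7][CH2:9]C(F)F`, which bears H9, O7, H7 and C9, and partner B is `COC(=O)OC[CH:4]=[O:6]`, which bears C4 and O6.

Let us read the drawing slowly. In partner A, C9 carries the difluoromethyl group, O7 and H9, and O7 carries H7. In partner B, C4 is the aldehyde carbon with O6 as its carbonyl oxygen, and a methylene links C4 to the carbonate group. As drawn, H9 goes from C9 to C4, and H7 goes from O7 to O6. H9-C9 and O7-H7 break, H9-C4 and H7-O6 form, C9-O7 rises to a double bond, and C4-O6 drops to a single bond.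

Now we follow the forecaster's reasoning. The forecaster reasoned that the two partners would have to build the whole charge separation alone, with no metal or acid holding the two oxygens together. It judged the transfer intrinsically demanding. The forecaster thought that the difluoromethyl group should make H7 more acidic and H9 harder to release. It expected the carbonate oxygen near C4 to make C4 a better acceptor of H9 and O6 a poorer acceptor of H7. The forecaster concluded that these effects should roughly cancel, and it expected a demanding barrier above the complex. The forecaster reasoned that the difluoromethyl group should also destabilise the aldehyde formed from partner A, so the step should be mildly uphill. The forecaster inferred a central transition state, and it expected the transfer of H9 to be the less advanced of the two. It expected H9-C4 to be still long at the transition state and O7-H7 to be already stretched.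

Now we turn to the calculation. It locates a transition state with a single imaginary frequency of 1455i cm-1, and the path has a single stage.

How high is the climb? One convention comes before the energies: unless something else is named, barriers are counted from the complex of the two partners and given in electronic energy with zero-point energy, in the gas phase, at ωB97X-D/def2-TZVP//B3LYP-D3(BJ)/def2-SVP. The calculation gives a barrier of 32.5 kcal/mol at ωB97X-D/def2-TZVP//B3LYP-D3(BJ)/def2-SVP in the gas phase, in electronic energy with zero-point energy, above the complex of the two partners. The blind forecast of 37.0 kcal/mol for the barrier in electronic energy with zero-point energy above the complex of the two partners at ωB97X-D/def2-TZVP//B3LYP-D3(BJ)/def2-SVP in the gas phase turned out 4.5 kcal/mol too high.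

The two ends of the path are separated by a 7.1 kcal/mol reaction energy at ωB97X-D/def2-TZVP//B3LYP-D3(BJ)/def2-SVP in the gas phase, in electronic energy with zero-point energy, between the minima at the two ends of the path.

Where does the cost of the climb sit? We look at each partner as it is bent into its transition-state shape. The electronic distortion energy of partner B at B3LYP-D3(BJ)/def2-SVP in the gas phase, 15.9 kcal/mol, is smaller than that of partner A, 51.6 kcal/mol. Against these stands an electronic interaction energy of -47.7 kcal/mol between the two distorted partners at the transition state at B3LYP-D3(BJ)/def2-SVP in the gas phase. We also look at the frontier orbitals of the two partners. The gap from the HOMO of partner A to the LUMO of partner B at B3LYP-D3(BJ)/def2-SVP, 6.9 eV, is smaller than the gap from the HOMO of partner B to the LUMO of partner A at B3LYP-D3(BJ)/def2-SVP, 8.7 eV.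

Next we come to the atoms in motion, beginning with H9 at the carbonyl carbon of partner B. The path ends with H9-C4 measuring 1.10 Å at the product end of the path and passes through H9-C4 measuring 1.34 Å at the transition state. The forecast of 1.38 Å for H9-C4 turned out 0.04 Å too long, which counts as a hit.

On the side that H9 leaves, the path starts with H9-C9 measuring 1.10 Å at the reactant end of the path and passes through H9-C9 measuring 1.32 Å at the transition state.

We move over to the oxygens and to H7. The path starts with O7-H7 measuring 0.97 Å at the reactant end of the path and passes through O7-H7 measuring 1.22 Å at the transition state. The forecast of 1.20 Å for O7-H7 turned out 0.02 Å too short, which counts as a hit.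

At the receiving oxygen, the path passes through H7-O6 measuring 1.17 Å and ends with H7-O6 measuring 0.97 Å at the product end of the path.

How far has each bond come at the saddle point? For that question, by bond order is meant the Wiberg bond order in the IAO basis, by charge the IAO charge, at B3LYP-D3(BJ)/def2-SVP. On the forming side, the bond order of H9-C4 at the transition state, 0.45, and that of H7-O6, 0.46, are about the same. On the breaking side, the bond order of H9-C9 at the transition state, 0.47, is larger than that of O7-H7, 0.41. The two carbon-oxygen bonds of the ring of atoms in motion appear as C9-O7 with a bond order of 1.33 at the transition state and C4-O6 with a bond order of 1.31.

On average the four forming and breaking bonds stand at 50% of their change in bond order. The calculation adds a synchronicity of 0.98 at the transition state. The blind forecast that the transition state would be central holds: this is a central transition state.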